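`CC(C)(C)[N+:3](=[CH2:2])[O-:6].NC(=O)[CH:1]=[CH2:9]`

The question is how high the barrier of this step stands at the level where its structures were optimised, and what other levels give on those same structures.

The ring in which the bonds change at the saddle point has five atoms, C2, N3, O6, C1 and C9, in the reaction `CC(C)(C)[N+:3](=[CH2:2])[O-:6].NC(=O)[CH:1]=[CH2:9]>>CC(C)(C)[N:3]1[CH2:2][CH2:9][C@@H:1](C(N)=O)[O:6]1`. As drawn, from left to right, this step is a 1,3-dipolar cycloaddition of a nitrone to an alkene. On the left, N3 carries the tert-butyl group and a formal positive charge, O6 carries a formal negative charge, and C2 is a methylene end joined to N3 by a double bond. In the alkene, C1 carries the carbamoyl group and C9 is the methylene end. Two bonds form, C2-C9 and O6-C1. C2-N3 drops to a single bond, and so does C9-C1. The saddle point is the endo one, with the amide carbonyl group s-cis to the reacting C9-C1 double bond.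

The saddle point and the minima on both sides were optimised at B3LYP-D3(BJ)/def2-SVP, and every other level here is a single point on those structures. Two questions stand open. How high is the barrier at the level of the optimisation, and what does each single point give?

Unless something else is named, an energy here is an electronic energy at B3LYP-D3(BJ)/def2-SVP in the gas phase and a barrier is counted from the separated molecules. For the first question, the calculation finds a 0.1 kcal/mol barrier above the separated molecules, in electronic energy at B3LYP-D3(BJ)/def2-SVP in the gas phase. The two partners can also meet in a complex, and that complex is a second starting point: from it the saddle point stands at a 10.0 kcal/mol barrier above the complex of the two partners, in electronic energy at B3LYP-D3(BJ)/def2-SVP in the gas phase. Counted from the complex of the two partners the barrier in electronic energy at B3LYP-D3(BJ)/def2-SVP in the gas phase is 9.9 kcal/mol higher than counted from the separated molecules. The depth of the complex is no sharp number here: in a double-zeta basis close partners borrow each other's basis functions, and that lowers both the complex and the transition state by a few kcal/mol against the separated molecules.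

Now the single points, with the basis set changed first. The saddle point and the minima then yield a 6.2 kcal/mol barrier above the separated molecules, in electronic energy at B3LYP-D3(BJ)/def2-TZVP//B3LYP-D3(BJ)/def2-SVP in the gas phase. The next single point changes the functional as well, and on the same structures it yields an 8.1 kcal/mol barrier above the separated molecules, in electronic energy at ωB97X-D/def2-TZVP//B3LYP-D3(BJ)/def2-SVP in the gas phase.

What does the whole step release, from the two reactants to the product with its new ring? The optimisation level assigns it a -34.1 kcal/mol reaction energy between the separate, relaxed molecules of the two sides, in electronic energy at B3LYP-D3(BJ)/def2-SVP in the gas phase. The first single point assigns it a -26.8 kcal/mol reaction energy between the separate, relaxed molecules of the two sides, in electronic energy at B3LYP-D3(BJ)/def2-TZVP//B3LYP-D3(BJ)/def2-SVP in the gas phase. The second assigns it a -34.6 kcal/mol reaction energy between the separate, relaxed molecules of the two sides, in electronic energy at ωB97X-D/def2-TZVP//B3LYP-D3(BJ)/def2-SVP in the gas phase.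

How far does each single-point barrier stand from the barrier of the optimisation level? For the first single point, in electronic energy in the gas phase, the change from B3LYP-D3(BJ)/def2-SVP to B3LYP-D3(BJ)/def2-TZVP//B3LYP-D3(BJ)/def2-SVP raises the barrier, counted from the separated molecules, by 6.1 kcal/mol. For the second, in electronic energy in the gas phase, the change from B3LYP-D3(BJ)/def2-SVP to ωB97X-D/def2-TZVP//B3LYP-D3(BJ)/def2-SVP raises the barrier, counted from the separated molecules, by 8.0 kcal/mol.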